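`CCC[CH2:4][C:3](=O)[CH:2]=[N+:6]=[N-:7]`

Let's put the bonds on the board. C4-C2 forms, C4-C3 breaks, and C2-N6 breaks. In the same step, C3-C2 rises to a double bond, and N6-N7 ends as the triple bond of `N#N`. The whole step reads `CCC[CH2:4][C:3](=O)[CH:2]=[N+:6]=[N-:7]>>CCC[CH2:4][CH:2]=[C:3]=O.[N:6]#[N:7]`.

Look at what we start from, `CCC[CH2:4][C:3](=O)[CH:2]=[N+:6]=[N-:7]`. C3 is the carbonyl carbon and carries the butyl chain through C4. Its neighbour C2 carries one hydrogen and the diazo group, with a formal plus charge on N6 and a formal minus charge on N7. On the right of the arrow, the chain sits on C2, C3 keeps its oxygen, and the two nitrogens have left as a separate molecule.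

We optimise the saddle point and the minima on both sides at B3LYP-D3(BJ)/def2-SVP in the gas phase. Every other level on our list is a single point on those geometries. How high is the barrier for this step? And how far does that number differ from one level to the next?

Before we write any energies, we fix the convention: unless something else is named, an energy here is an electronic energy at B3LYP-D3(BJ)/def2-SVP in the gas phase, and a barrier is counted from the reactant at its lowest located minimum.

Let's begin with the shifts, and with the dispersion term: at B3LYP-D3(BJ)/def2-SVP, in electronic energy, the D3(BJ) dispersion term moves the barrier, counted from the reactant at its lowest located minimum, by 0.2 kcal/mol, which counts as about the same. Now we bring in a second functional on the same basis set: in electronic energy in the gas phase, the change from B3LYP-D3(BJ)/def2-SVP to PBE0-D3(BJ)/def2-SVP//B3LYP-D3(BJ)/def2-SVP raises the barrier, counted from the reactant at its lowest located minimum, by 5.1 kcal/mol. The next line on the board changes the basis set: in electronic energy in the gas phase, the change from B3LYP-D3(BJ)/def2-SVP to PBE0-D3(BJ)/def2-TZVP//B3LYP-D3(BJ)/def2-SVP lowers the barrier, counted from the reactant at its lowest located minimum, by 1.1 kcal/mol. The last line brings in a third functional: in electronic energy in the gas phase, the change from B3LYP-D3(BJ)/def2-SVP to ωB97M-V/def2-TZVP//B3LYP-D3(BJ)/def2-SVP lowers the barrier, counted from the reactant at its lowest located minimum, by 10.3 kcal/mol.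

Where do the barriers themselves stand, level by level? Keeping the structures of the saddle point and of the minima on both sides as B3LYP-D3(BJ)/def2-SVP gave them, the barrier in electronic energy above the reactant at its lowest located minimum in the gas phase is 43.9 kcal/mol at B3LYP-D3(BJ)/def2-SVP, 44.1 kcal/mol at B3LYP/def2-SVP, 49.0 kcal/mol at PBE0-D3(BJ)/def2-SVP, 42.9 kcal/mol at PBE0-D3(BJ)/def2-TZVP and 33.6 kcal/mol at ωB97M-V/def2-TZVP.

Now we turn to the two ends of the step, with `CCCCC(=O)C=[N+]=[N-]` on one side and the separate molecules `CCCCC=C=O` and `N#N` on the other. The calculation gives a reaction energy of -21.2 kcal/mol in electronic energy between the separate, relaxed molecules of the two sides at B3LYP-D3(BJ)/def2-SVP in the gas phase. Beside it we write a reaction energy of -24.0 kcal/mol in electronic energy between the separate, relaxed molecules of the two sides at B3LYP/def2-SVP//B3LYP-D3(BJ)/def2-SVP in the gas phase. The next entry on the board is a reaction energy of -17.9 kcal/mol in electronic energy between the separate, relaxed molecules of the two sides at PBE0-D3(BJ)/def2-SVP//B3LYP-D3(BJ)/def2-SVP in the gas phase. Under that goes a reaction energy of -22.9 kcal/mol in electronic energy between the separate, relaxed molecules of the two sides at PBE0-D3(BJ)/def2-TZVP//B3LYP-D3(BJ)/def2-SVP in the gas phase. Our list closes with a reaction energy of -32.1 kcal/mol in electronic energy between the separate, relaxed molecules of the two sides at ωB97M-V/def2-TZVP//B3LYP-D3(BJ)/def2-SVP in the gas phase.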